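A sceptic starts at the reactant end of the path and trusts only what the drawing shows: two molecules, each with all its drawn bonds. The reaction as drawn is `C[C:7]#[N+:5][CH2-:2].COC(=O)O[CH:8]=[C:1](C)C>>COC(=O)O[C@@H:8]1[C:7](C)=[N:5][CH2:2][C:1]1(C)C`. The step drawn here, read from left to right, is a 1,3-dipolar cycloaddition of a nitrile ylide to an alkene.

Take the ylide `C[C:7]#[N+:5][CH2-:2]` atom by atom. C7 carries a methyl group and is triply bonded to N5, which has a formal positive charge. N5 is joined to C2, a methylene end with a formal negative charge. Now the alkene `COC(=O)O[CH:8]=[C:1](C)C`. C8 carries one hydrogen and the oxygen of the methyl carbonate group, C1 carries two methyl groups, and a double bond joins C8 to C1. Set beside these the right side of the drawing, `COC(=O)O[C@@H:8]1[C:7](C)=[N:5][CH2:2][C:1]1(C)C`. Two bonds form, C7-C8 and C2-C1, and each ties an end of the ylide to an end of the alkene. C8-C1 drops to a single bond, and C7-N5 drops from a triple to a double bond. The product as drawn holds a five-membered ring. Its members are C8, C7, N5, C2 and C1, with the methyl carbonate group still on C8 and the two methyl groups still on C1.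

Energies and bond orders need their terms fixed. Here the level is B3LYP-D3(BJ)/def2-SVP in the gas phase, energies are told in electronic energy and a barrier is measured from the complex of the two partners, save where something else is named. Charges are IAO charges and bond orders are Wiberg bond orders in the IAO basis.

Begin with the pairs of atoms that have to meet: C7 with C8, and C2 with C1. How far apart do they stand near the start of the stretch, and what energy goes with that spot? At 1% of the stretch of the path in which the bonds change, the electronic energy at B3LYP-D3(BJ)/def2-SVP in the gas phase is 9.1 kcal/mol above the complex of the two partners, with C7-C8 at 2.69 Å (bond order 0.06), C2-C1 at 2.93 Å (0.04).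

Where does the transition state lie on that stretch? The transition state comes at 36% of the stretch of the path in which the bonds change. How high does it stand? The calculation gives a barrier that comes to 14.3 kcal/mol in electronic energy above the complex of the two partners at B3LYP-D3(BJ)/def2-SVP in the gas phase, and beside it stands a barrier that comes to 15.3 kcal/mol in electronic energy above the complex of the two partners at ωB97M-V/def2-TZVP//B3LYP-D3(BJ)/def2-SVP in the gas phase. The path runs in one stage.

Position along a stretch is one measure, and a sceptic asks for another. What share of their bond-order change have C7-C8 and C2-C1 made at that saddle point? The two forming bonds have made 25% of their change in bond order at the transition state, on average: by that measure (under 40% early, over 60% late) it is early; where it lies on the way, in per cent of the stretch, is another measure.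

Now the other edge of the stretch. What has become of C7-C8 and C2-C1 there? At 99% of the stretch of the path in which the bonds change, the electronic energy at B3LYP-D3(BJ)/def2-SVP in the gas phase is 42.4 kcal/mol below the complex of the two partners, with C7-C8 at 1.73 Å (bond order 0.90), C2-C1 at 1.66 Å (0.93). Be careful: the point at 99% of that stretch is not the path's end: its energy stands 17.2 kcal/mol above the minimum at the product end of the path. The calculation finds a reaction energy of -59.6 kcal/mol in electronic energy between the minima at the two ends of the path at B3LYP-D3(BJ)/def2-SVP in the gas phase. B3LYP-D3(BJ)/def2-SVP puts this step's reaction energy too high: on the same geometries ωB97M-V/def2-TZVP gives -69.7 kcal/mol.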